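I begin with the drawing: `Clc1ccc([C@H]2[CH:4]C[C@@H](C(C)(C)C)N2S(c2c(C)cccc2)(=O)=O)cc1.[CH2:2]=[CH:7]C#N>>[C@@H:4]1([CH2:2][CH:7]C#N)C[C@@H](C(C)(C)C)N(S(=O)(c2c(cccc2)C)=O)[C@H]1c1ccc(cc1)Cl`. C4 is a ring carbon with the unpaired electron. Its neighbour bears the chlorophenyl group and is bonded to the ring nitrogen. That nitrogen carries the sulfonyl group. The ring has five atoms. On the alkene, C2 is the methylene end and C7 carries the cyano group. I commit to the bonds. C4-C2 forms. C2-C7 becomes single. In the product, C7 holds the unpaired electron.

In kind, the step is an attack of a carbon radical on an alkene bearing an acceptor group.

What would one expect from the structures? The forecaster reasoned that trading a pi bond for a stronger sigma bond should release a lot of energy. It expected an early transition state with a long forming bond. The forecaster thought C4 would be a nucleophilic radical and the cyano group would lower the alkene's acceptor orbital, so some charge should flow toward the acrylonitrile. The sulfonyl-bearing nitrogen should temper that effect. The chlorophenyl and sulfonyl groups should hinder one side of the ring. The forecaster argued that some attraction between the bound partners would be given up, and that this would add to the barrier. It reasoned that the barrier would be an intrinsic addition barrier plus that penalty and the hindrance.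

Now the forming bond. The computation returns C4-C2 at 2.29 Å in the transition structure. The forecast of 2.30 Å for C4-C2 is 0.01 Å longer than the calculated value. The new bond measures a C4-C2 distance of 1.55 Å at the path's end. For the alkene bond I read a C2-C7 distance of 1.33 Å in the path's first minimum, a C2-C7 distance of 1.36 Å in the transition state and a C2-C7 distance of 1.49 Å in the path's last minimum.

I turn to the energy. Energies are gas-phase electronic energy, counted from the complex of both partners. The origin of geometries and energies is a neural network potential, OrbMol v2. I note a barrier of 7.1 kcal/mol. The blind guess of 8.0 kcal/mol for the barrier lies 0.9 kcal/mol over the calculated value. For the balance of the step, I write down a reaction energy of -25.3 kcal/mol between the two end minima. The barrier is counted from a single conformer and arrangement of the partners, and a lower one may exist. The potential mimics ωB97M-V in def2-TZVPD.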